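In the step `N#C[C:8]1=[C:3](c2cc(F)cc(F)c2)[C@@H:5]2O[C@H:1]1[CH:7]=[CH:4]2>>N#C[C:8]#[C:3]c1cc(F)cc(F)c1.o1[cH:5][cH:4][cH:7][cH:1]1`, a cyano group sits on C8 and a difluorophenyl group on C3, and these two carbons share a ring double bond. C8 is bonded to C1 and C3 to C5. C1 and C5 each carry one hydrogen and share the bridging oxygen, and C7 and C4, which hold the other ring double bond, link them on the remaining side.

The step drawn here, read from left to right, is a retro-Diels-Alder loss of an alkyne from a 7-oxanorbornadiene to a furan.

Two bonds break, C5-C3 and C1-C8. C5-C4 rises to a double bond, as does C7-C1, and C4-C7 drops to a single bond, which leaves the furan `c1ccoc1`. C8-C3 becomes the triple bond of `N#CC#Cc1cc(F)cc(F)c1`, with the cyano group and the difluorophenyl group at its two ends.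

The saddle point of this step and the minima on both sides were optimised at B3LYP-D3(BJ)/def2-SVP in the gas phase, and each of the other levels taken up here is a single point on those geometries. How high does the saddle point stand above the reactant? What is the reaction energy between the separate molecules? How far does each number differ from level to level?

Barriers are counted from the reactant at its lowest located minimum; unless something else is named they are given in electronic energy, in the gas phase, at B3LYP-D3(BJ)/def2-SVP. The calculation arrives at a barrier in electronic energy above the reactant at its lowest located minimum at B3LYP-D3(BJ)/def2-SVP in the gas phase that comes to 32.9 kcal/mol. Reactant and products are separated by a reaction energy in electronic energy between the separate, relaxed molecules of the two sides at B3LYP-D3(BJ)/def2-SVP in the gas phase that comes to 14.3 kcal/mol.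

The level that differs from the geometry's own in its basis set alone comes next. Its single point gives a barrier in electronic energy above the reactant at its lowest located minimum at B3LYP-D3(BJ)/6-31G(d)//B3LYP-D3(BJ)/def2-SVP in the gas phase that comes to 33.8 kcal/mol. For the two sides of the step, the same single points yield a reaction energy in electronic energy between the separate, relaxed molecules of the two sides at B3LYP-D3(BJ)/6-31G(d)//B3LYP-D3(BJ)/def2-SVP in the gas phase that comes to 17.0 kcal/mol. In electronic energy in the gas phase, the change from B3LYP-D3(BJ)/def2-SVP to B3LYP-D3(BJ)/6-31G(d)//B3LYP-D3(BJ)/def2-SVP moves the barrier, counted from the reactant at its lowest located minimum, by 0.9 kcal/mol, which counts as about the same.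

Now that basis set appears with another functional, in M06-2X/6-31G(d). The saddle point here stands at a barrier in electronic energy above the reactant at its lowest located minimum at M06-2X/6-31G(d)//B3LYP-D3(BJ)/def2-SVP in the gas phase that comes to 37.3 kcal/mol. The two sides are separated by a reaction energy in electronic energy between the separate, relaxed molecules of the two sides at M06-2X/6-31G(d)//B3LYP-D3(BJ)/def2-SVP in the gas phase that comes to 18.1 kcal/mol. In electronic energy in the gas phase, the change from B3LYP-D3(BJ)/def2-SVP to M06-2X/6-31G(d)//B3LYP-D3(BJ)/def2-SVP raises the barrier, counted from the reactant at its lowest located minimum, by 4.4 kcal/mol.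

That functional then appears with a further basis set, in M06-2X/def2-TZVP. The single point on the saddle point gives a barrier in electronic energy above the reactant at its lowest located minimum at M06-2X/def2-TZVP//B3LYP-D3(BJ)/def2-SVP in the gas phase that comes to 35.5 kcal/mol. Reactant and products are separated by a reaction energy in electronic energy between the separate, relaxed molecules of the two sides at M06-2X/def2-TZVP//B3LYP-D3(BJ)/def2-SVP in the gas phase that comes to 13.2 kcal/mol. In electronic energy in the gas phase, the change from B3LYP-D3(BJ)/def2-SVP to M06-2X/def2-TZVP//B3LYP-D3(BJ)/def2-SVP raises the barrier, counted from the reactant at its lowest located minimum, by 2.6 kcal/mol.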